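`C/[N:7]=[N+:8](\C)[N-:3]C(=O)C(F)(F)F.c1cc([C:5]#[CH:4])co1>>C[N:7]1[N:8](C)[N:3](C(=O)C(F)(F)F)[CH:4]=[C:5]1c1ccoc1`

`COC(=O)[N-:3]/[N+:8](C)=[N:7]/C.c1cc([C:5]#[CH:4])co1>>COC(=O)[N:3]1[N:8](C)[N:7](C)[C:5](c2ccoc2)=[CH:4]1`

One class holds both reactions shown: taken from left to right as drawn, either one is a 1,3-dipolar cycloaddition of an azimine to an alkyne.

One swap separates the two structures: the group on N3 is trifluoroacetyl in the trifluoroacetyl member and methoxycarbonyl in the methoxycarbonyl member. Left-hand side, in each member: two separate molecules. One is the azimine, a chain of three nitrogens in the order N7, N8, N3, with a methyl group on N7 and another on N8. N7-N8 is drawn as a double bond, N8 carries a formal plus charge and N3 a formal minus charge. The other molecule is the alkyne, a furan ring bonded through one of its ring carbons to C5, with C5 triple-bonded to C4 and a hydrogen on C4. Right-hand side: one molecule, built on a five-membered ring of N7, N8, N3, C4 and C5, with no formal charges on N8 or N3. The right-hand side has two bonds that the left-hand side lacks, N7-C5 and N3-C4, and these are the same pair in both members. No pair of bonded atoms comes apart. N7-N8 drops to a single bond. C5-C4 is triple on the left-hand side and double on the right-hand side. N3 is one of the atoms whose bonds change, and the varied group sits directly on it, through its carbonyl carbon, on both sides of each reaction.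

Lower means further towards the negative; at 1.0 kcal/mol or less apart, two reaction energies are too close to call; the same structures, optimised at B3LYP-D3(BJ)/def2-SVP, are used for both kinds of energy, and the harmonic frequencies come from that level; what is compared throughout is the reaction energy at B3LYP-D3(BJ)/def2-SVP in the gas phase; both reaction energies are defined alike: the difference between the separate, relaxed molecules of the two sides, with the left-hand side subtracted; each free energy is that of ideal gases at 1 atm and 298.15 K; two molecules end as one in both reactions: translation and rotation are given up for vibration, a loss of entropy that the free energy counts and the electronic energy does not.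

In electronic energy the trifluoroacetyl member shows a reaction energy of -65.1 kcal/mol, the methoxycarbonyl member one of -66.0 kcal/mol: a difference of 0.9 kcal/mol, too close to call.

For the reaction energy in free energy the calculation returns -46.7 kcal/mol for the trifluoroacetyl member and -48.1 kcal/mol for the methoxycarbonyl member; the methoxycarbonyl member's reaction energy is the lower of the two, by 1.4 kcal/mol.

Subtracting the trifluoroacetyl member's reaction energy from the methoxycarbonyl member's gives the energy of a formal exchange: the methoxycarbonyl member's reaction forwards, the trifluoroacetyl member's backwards.

The step from electronic energy to free energy changes the reaction energy of the trifluoroacetyl member by +18.4 kcal/mol and that of the methoxycarbonyl member by +17.9 kcal/mol; the difference reads -0.9 kcal/mol in electronic energy and -1.4 kcal/mol in free energy and so changes by 0.5 kcal/mol.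

For this class the count runs over 570 pairs, which draw on 377 reactions: this change of the kind of energy shifts a reaction energy by 17.1 kcal/mol and the difference within a pair by 0.7 kcal/mol, median sizes; in eight pairs out of ten the difference changes by at most 1.3 kcal/mol; 447 pairs can be ranked in electronic energy, and in free energy the ranking is unchanged in 418, reversed in 1 and lost, as too close, in 28; the pairs counted for the class include this pair.

If a further pair from the class is to be judged, take the difference as it stands in electronic energy and use that value in free energy: eight pairs out of ten stay within 1.3 kcal/mol; the lower member stays the lower in 418 of 447 pairs that can be ranked; one reaction energy alone shifts by 17.1 kcal/mol in the median, at least double the 0.7 kcal/mol of a difference; the 1.3 kcal/mol reflects how the differences scatter, not how accurate the harmonic treatment is.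

The rule, applied to this pair, misses by 0.5 kcal/mol, within the 1.3 kcal/mol allowed; in electronic energy no lower member can be named, while in free energy the methoxycarbonyl member lies lower.

How often such an estimate holds was counted on some computed cases of the class; for further cases it may hold less often.

With the geometries unchanged, a better level, ωB97M-V/def2-TZVP, gives electronic reaction energies of -62.2 kcal/mol for the trifluoroacetyl member and -64.5 kcal/mol for the methoxycarbonyl member. By those values the methoxycarbonyl member has the lower reaction energy.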